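Which bonds have to be made and broken between the labelled atoms in `O=[C:2]=[CH:7]Cl.COC(OC)[CH:5]=[O:4]>>COC(OC)[C@H:5]1[C@H:7](Cl)[C:2](=O)[O:4]1`, and what stands at each reacting atom on either side? As drawn, from left to right, this step is a [2+2] cycloaddition of a ketene with a carbonyl compound to a beta-lactone. The new bonds are C7-C5 and C2-O4. Left of the arrow stand two molecules. The ketene `O=[C:2]=[CH:7]Cl` is chloroketene: C2 is its central carbon, doubly bonded to the terminal oxygen and to C7, and C7 carries the chlorine and one hydrogen. The carbonyl compound `COC([CH:5]=[O:4])OC` is dimethoxyacetaldehyde: C5 is its aldehyde carbon, doubly bonded to O4, and C5 also carries one hydrogen and a carbon that holds two methoxy groups. Right of the arrow stands one molecule, `COC(OC)[C@@H:5]1[O:4][C:2](=O)[C@H:7]1Cl`, which contains a four-membered ring. C7-C2 drops to a single bond. C5-O4 drops to a single bond. No bond is broken outright, and no atom leaves either molecule. In the ring, C2 with its carbonyl oxygen and O4 make up a cyclic ester. C5 and C7 are stereocentres, each drawn with a defined configuration. The energies are electronic, in the gas phase; one set of geometries, optimised at B3LYP-D3(BJ)/def2-SVP, serves both levels; each reaction energy is taken between the separate, relaxed molecules of the two sides. At B3LYP/def2-SVP this step's reaction energy is -36.8 kcal/mol; at B3LYP-D3(BJ)/def2-SVP it is -43.0 kcal/mol: the reaction energy shifts by -6.2 kcal/mol. In this class, with 383 steps counted, the median shift is -5.6 kcal/mol and eight of ten fall between -7.2 kcal/mol and -4.3 kcal/mol; this step is among those counted and lies inside that span. As to a further step of the class, the estimate of the reaction energy at B3LYP-D3(BJ)/def2-SVP is the value at B3LYP/def2-SVP less 5.6 kcal/mol, with a margin of 1.6 kcal/mol (how far the span above reaches from its median); it is the shift's spread that the margin measures: how near either level comes to the true value is another matter. This step by the rule: -36.8 kcal/mol less 5.6 kcal/mol comes to -42.4 kcal/mol, where B3LYP-D3(BJ)/def2-SVP gives -43.0 kcal/mol, a gap of 0.6 kcal/mol, inside the margin.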